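Let us start with the bonds, and you can follow them on the labelled reaction: `[H]/N=[C:1]1\[C-:2](O)[C@@H:4](N)[N@H+:3]1O>>[H]/N=[C:1](\[C:2](O)=[CH:4]\N)[NH:3]O`. One bond breaks, N3-C4. Two other bonds are involved, C2-C4 and C1-C2, and they stay in place as links between their atoms.

Look at the starting structure, `[H]/N=[C:1]1\[C-:2](O)[C@@H:4](N)[N@H+:3]1O`. What do you see? A ring of four atoms: C1, C2, C4 and N3. C1 carries an imine nitrogen outside the ring. C2 is drawn with a negative formal charge and bears a hydroxyl group. C4 bears an amino group and a hydrogen. N3 is drawn with a positive formal charge and carries a hydrogen and a hydroxyl group. So the two formal charges stand on atoms of the same ring, and both of these atoms are direct neighbours of C4.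

Now the other end, `[H]/N=[C:1](\[C:2](O)=[CH:4]\N)[NH:3]O`. The ring is gone and you have an open chain with no formal charges drawn. N3 still hangs on C1, now as a neutral nitrogen with its hydrogen and its hydroxyl group. In the drawing C2-C4 rises to a double bond. The imine at C1 is drawn as it was. The reacting atoms at the saddle point are the same four, and they form a ring of four atoms there.

What is open, then? Where on the way does the transition state lie? How long is N3-C4 there, and what is left of it? How high is the climb, and where does the energy stand once the ring has opened? Does the path run through in a single go?

You need two conventions for what comes. For the bonding, the bond orders are of Wiberg's kind, in the IAO basis. For the energies, the level is B3LYP-D3(BJ)/def2-SVP in the gas phase and the energies are given in electronic energy, unless something else is named; a barrier is counted from the minimum at the reactant end of the path.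

Take the last question at once: the path has a single stage.

Now walk along the path from the ring. The thing to watch is the distance between N3 and C4, with the energy beside it. On the way up, at 24% of the stretch of the path in which the bonds change the electronic energy at B3LYP-D3(BJ)/def2-SVP in the gas phase is 2.3 kcal/mol above the minimum at the reactant end of the path, with N3-C4 at 1.85 Å (bond order 0.52).

Where is the top? The transition state lies at 31% of the stretch of the path in which the bonds change, and judged by how far the bond changes have come, the transition state is early. Keep your eye on the same bond at that place: at 31% of the stretch of the path in which the bonds change the electronic energy at B3LYP-D3(BJ)/def2-SVP in the gas phase is 2.5 kcal/mol above the minimum at the reactant end of the path, with N3-C4 at 1.92 Å (bond order 0.45). How high is that as a barrier? The path's own level yields a barrier in electronic energy above the minimum at the reactant end of the path at B3LYP-D3(BJ)/def2-SVP in the gas phase that comes to 2.5 kcal/mol. The single-point energies on the same geometries lead to a barrier in electronic energy above the minimum at the reactant end of the path at ωB97M-V/def2-TZVP//B3LYP-D3(BJ)/def2-SVP in the gas phase that comes to 4.1 kcal/mol.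

And how far along is the bond itself? By the measure of bond change, N3-C4 is half changed at 40% of the stretch of the path in which the bonds change.

What remains is the product end. Look once more at N3 and C4, now in the open chain, and at the energy: at 99% of the stretch of the path in which the bonds change the electronic energy at B3LYP-D3(BJ)/def2-SVP in the gas phase is 17.8 kcal/mol below the minimum at the reactant end of the path, with N3-C4 at 2.43 Å (bond order 0.04).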